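Look first at the groups around the reacting atoms in `[nH]1c2c(cc1-c1ccc3c(n1)[c:4]([O-:7])c(cc3Cl)Cl)cc(Cl)cc2.C([CH2:5][Br:8])=C>>n1c(-c2[nH]c3ccc(Cl)cc3c2)ccc2c(Cl)cc([c:4](c21)[O:7][CH2:5]C=C)Cl.[Br-:8]`. O7 carries the negative charge and sits on the ring carbon C4. One neighbour of C4 bears a chlorine, and the other is a ring-fusion carbon joined to the ring nitrogen. In the second reactant, C5 is a methylene carbon that holds Br8 and stands next to a vinyl group. Comparing the two sides of the equation, O7-C5 forms, C5-Br8 breaks, and the product side carries bromide as a free anion.

The change drawn is a halide displacement at carbon by an aryloxide.

How high is the barrier for this step? Which height belongs to the electronic energy, which to the free energy, and how far apart do they lie? What becomes of the height when the zero moves from the separate molecules to the pair that the two partners form?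

For the heights that come next, the zero is the isolated molecules, in gas-phase electronic energy, except where stated. OrbMol v2 (a neural network potential) provided both energies and geometries. The calculation gives this step a 6.7 kcal/mol barrier in electronic energy above the separate molecules. The path started from one initial conformer.

Next comes the free energy. The treatment of low modes after Grimme places each vibration's entropy between that of a harmonic oscillator and that of a free rotor, closer to the rotor the softer the vibration, while zero-point energy and enthalpy stay harmonic. Free energy (298 K, 1 atm, low modes after Grimme) in place of electronic energy lifts the barrier measured from the isolated molecules by 13.7 kcal/mol. On that footing this step carries a 20.4 kcal/mol barrier in free energy above the separate molecules.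

Now for the zero of the count. The two partners can be taken apart from each other, or as one bound pair. Counting from the partners' complex instead of the separated molecules puts 13.6 kcal/mol on the electronic barrier. Seen from that pair, the saddle point carries a 20.3 kcal/mol barrier in electronic energy above the complex of the two partners. The free-energy figure to set beside it is a 20.1 kcal/mol barrier in free energy above the two partners' complex. The potential imitates ωB97M-V in def2-TZVPD.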